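How close can a forecast from structures alone come for the step `C1N([c:5]2[cH:1][cH:3]c(cc2Cl)C#N)c2nccc(-n3nc(-c4ccccn4)cc3)c2C1.[CH3:8]>>C1C(C#N)=[CH:3][C@H:1]([C:5](C=1Cl)N1CCc2c1nccc2-n1ccc(n1)-c1ncccc1)[CH3:8]`?

The forecaster could see the structures and the bonds that change, but it could see no number from the calculation. So let us read the drawing as it could. The substrate has a six-membered ring in which C5 bears a ring nitrogen and the carbon on one side of C5 bears a chlorine. On the other side of C5 stands C1, which bears a hydrogen. C3 sits beside C1 and next to the carbon with the cyano group. The methyl radical brings C8. C8 bonds to C1, so C1-C8 forms, and C1-C5 and C3-C1 drop to single bonds. In the product C1 bears both the hydrogen and the methyl group, and the radical centre is drawn on C5.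

As drawn, the step is an attack of a small carbon radical at a carbon of a six-membered aromatic ring.

Take the barrier in the forecaster's terms. The forecaster reasoned from plain benzene as its reference. The amino donor at C5 should give some stabilization, and the electron-withdrawing groups should help polar matching with the methyl radical. Attraction at long range between the radical and this large substrate should also trim the electronic barrier slightly. The forecaster concluded that the barrier would sit slightly under the benzene value. The forecaster pictured an early transition state with only slight pyramidalization at C1. The forming bond should then be slightly longer than for a less activated ring, because the barrier should be a little lower.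

Now for the energies.

The origin of the energies and geometries is OrbMol v2, which is a neural network potential.

Throughout, values are gas-phase electronic energy, counted from the separate molecules.

The step as drawn carries a -18.6 kcal/mol reaction energy between the isolated, relaxed molecules of both sides. For the climb itself, the computation finds a barrier of 6.9 kcal/mol. The blind guess of 7.0 kcal/mol for the barrier was 0.1 kcal/mol too high. The path started from a single starting conformer.

Turn to the ring bonds at C1, with C1-C5 of length 1.40 Å in the path's first minimum and C3-C1 measuring 1.38 Å at the path's start. The other side of the step offers C1-C5 measuring 1.52 Å at the path's end, C3-C1 measuring 1.49 Å in the path's last minimum and C1-C8 measuring 1.54 Å at the path's product end. Between those two pictures come C1-C5 measuring 1.43 Å at the transition state and C3-C1 measuring 1.40 Å at the saddle. The forming bond appears with C1-C8 at 2.19 Å at the transition state. The forecast of 2.27 Å for C1-C8 turned out 0.08 Å too long. The potential mimics ωB97M-V in def2-TZVPD. A fit to DFT on related steps raised the energy of the separated reactants by four tenths of a kcal/mol.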